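At the reactant end of the path, before any bond has started to change, two separate molecules are present and every atom carries the bonds it is drawn with. With labels on the reacting atoms, the step reads `F[C:2](=[CH2:7])[CH:8]=[O:9].C1C[CH:3]=[CH:4]1>>F[C:2]1=[CH:8][O:9][C@@H:3]2CC[C@@H:4]2[CH2:7]1`. The step drawn here, read from left to right, is a hetero-Diels-Alder reaction of a heterodiene with an alkene.

What is the heterodiene? It is `F[C:2](=[CH2:7])[CH:8]=[O:9]`, an aldehyde on a chain of three carbons. C8 is the aldehyde carbon, carries one hydrogen and is double-bonded to O9. C8 is joined by a single bond to C2, and C2 is double-bonded to C7, a methylene end. The four atoms O9, C8, C2 and C7 form the chain that reacts.

What is the alkene? It is `C1C[CH:3]=[CH:4]1`, cyclobutene, a four-membered ring of carbons. C3 and C4 are joined by its double bond, and the other two ring atoms are methylene groups.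

What sits at the reacting atoms? The one group other than hydrogen on the heterodiene is the fluorine on C2. C7 bears two hydrogens and C8 one. C3 and C4 each bear one hydrogen and each is joined to a methylene group of the four-membered ring.

Which bonds change? Two bonds form: in C7-C4 the methylene end of the heterodiene joins one alkene carbon, and in O9-C3 the aldehyde oxygen joins the other. No bond breaks. C4-C3 drops to a single bond, C7-C2 drops to a single bond and C8-O9 drops to a single bond, while C2-C8 rises to a double bond.

What comes out? The product is `F[C:2]1=[CH:8][O:9][C@@H:3]2CC[C@@H:4]2[CH2:7]1`. Its six-membered ring runs through C2, C8, O9, C3, C4 and C7, and it shares the bond between C3 and C4 with the four-membered ring. The fluorine stays on C2, which is now double-bonded to C8, and O9 links C8 to C3.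

What shape does the step pass through? At the saddle point the reacting atoms form a ring of six atoms, and the shape is endo.

How far along the path between these two structures does that saddle point lie?

Counted from the complex of the two partners, the energies are electronic, at B3LYP-D3(BJ)/def2-SVP in the gas phase; how far a bond has come is measured by the share made of its change in Wiberg bond order from end to end of the path. This step's barrier is 18.7 kcal/mol and its reaction energy -30.8 kcal/mol. The saddle point has C7-C4 at 2.02 Å (bond order 0.47) and O9-C3 at 2.25 Å (bond order 0.26).

There the two forming bonds have come 37% of their way on the mean; in its class, 165 steps computed alike, the median is 35% and eight of ten lie between 28% and 42%: this step lies inside that span. Halved at the median of their reaction energies, -29.0 kcal/mol, these steps show a median of 30% at the saddle points of the more downhill half and of 39% in the other half: in this class the bonds have come less far at the saddle points of the more downhill steps; this step is of the more downhill half. The 87 classes computed alike, cut in three by their median reaction energies: in the most downhill third (-107.9 kcal/mol to -31.5 kcal/mol) the classes' saddle points lie at a median of 27%, in the middle third at 39%, in the third at the uphill end (-9.5 kcal/mol to +39.7 kcal/mol) at 51%; this step's class, at -29.0 kcal/mol, is of the middle third; for related steps textbooks know this direction, the more downhill the earlier the saddle point, as the Hammond postulate.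

In 63 of every 100 steps of this step's class the bond that stands in C7-C4's place is further along at the saddle point than the one in O9-C3's, in 0 the other way round; in 37 the two are level or no call can be made; in this step C7-C4 is the further along. Within 7 points of the median of this step's class: there lie eight of ten or more of its steps, and so much a next step of the class has to allow for; less far the more downhill that next step is.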